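How far have the new bonds come at the transition state of `FC(F)(F)/[CH:1]=[CH:7]/[CH:8]=[CH:6]/CCCC[CH:4]=[CH2:2]>>FC(F)(F)[C@@H:1]1[CH2:2][C@H:4]2CCCC[C@@H:6]2[CH:8]=[CH:7]1`, and how high is the barrier?

From the structures alone the forecaster pictured a diene running from C1 through C7 and C8 to C6, with the vinyl group at the end of the chain, C4 and C2, as its partner. As drawn, from left to right, this step is an intramolecular Diels-Alder reaction.

Before any number, stay with what the drawing tells you. C1 carries the trifluoromethyl group, C2 is the methylene end of the vinyl group, and four methylene carbons link C6 to C4. Two bonds form, C1-C2 and C6-C4. C8-C7 rises to a double bond, and each of C6-C8, C7-C1 and C4-C2 drops to a single bond. The product as drawn has two six-membered rings that share one bond. The path we follow has the trans shape: at the saddle point the two rings meet at a reacting carbon-carbon bond, and the two atoms on its carbons that lie in neither ring are on opposite sides of that bond.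

Now the reasoning about the lengths. The forecaster reasoned that the trifluoromethyl group pulled density from C1 and made that terminus the most electrophilic carbon, a ranking that is probably mistaken, since such a group usually makes the far terminus, C6, the more electrophilic end. C2 was expected to be the most nucleophilic end of the vinyl group. On the forecaster's premises, C1-C2 should therefore be the more advanced of the two new bonds. The forecaster expected C6-C4 to lag somewhat because C6 and C4 were both substituted carbons. The tether should keep C4 close to C6 regardless, so the gap between the two bonds should be moderate.

Then the barrier. The forecaster reasoned that the vinyl group carried no activating group to help. The trans arrangement should force the tether into a less relaxed geometry, and the loss of conformational freedom in the chain should add to the barrier. Last came the position along the path. The forecaster concluded that the transition state would be central, roughly midway between the two ends.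

Let us set all this against the calculation, which locates a saddle point with a single imaginary frequency of 461i cm-1. The path runs in one stage, and along the path C1-C2 and C6-C4 change together.

Its optimised structure has C6-C4 at 2.31 Å at the transition state, set against C6-C4 at 1.54 Å at the product end of the path. The blind forecast of 2.34 Å for C6-C4 at the transition state is 0.03 Å longer than the calculated value and counts as a hit. The other new bond stands at C1-C2 at 2.27 Å, with C1-C2 at 1.54 Å at the product end of the path as its end point. The blind forecast of 2.20 Å for C1-C2 at the transition state is 0.07 Å shorter than the calculated value and counts as a hit. Side by side, C6-C4 at the transition state, 2.31 Å, is longer than C1-C2, 2.27 Å.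

How far has each bond come? By bond order is meant the Wiberg bond order in the IAO basis, by charge the IAO charge, at B3LYP-D3(BJ)/def2-SVP. The bond order of C6-C4 at the transition state, 0.32, and that of C1-C2, 0.34, are about the same. Along the chain the structure has a bond order of 1.37 for C8-C7 at the transition state and a bond order of 1.50 for C6-C8, and next to them stand a bond order of 1.48 for C7-C1 and a bond order of 1.55 for C4-C2. Expressed as progress, C6-C4 has made 32% of its change in bond order, and C1-C2 has made 34% of its change in bond order. At the transition state, C1-C2 and C6-C4 are about equally far along, with a synchronicity of 0.96 at the transition state. The motion across the saddle point tells the same two bonds apart: C6-C4 makes up 52% of the stretching of the two forming bonds in the imaginary mode, and C1-C2 makes up 48% of the stretching of the two forming bonds in the imaginary mode. The two forming bonds have made 33% of their change in bond order on average at the transition state. The blind forecast that the transition state would be central does not hold: this is an early transition state.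

How high, then, is the climb? Energies are given in free energy (harmonic, 1 atm) at ωB97M-V/def2-TZVP//B3LYP-D3(BJ)/def2-SVP in the gas phase and a barrier is counted from the reactant at its lowest located minimum, unless something else is named. The step as a whole carries a reaction energy of -35.6 kcal/mol in free energy (harmonic, 1 atm) between the reactant and the product, each at its lowest located minimum at ωB97M-V/def2-TZVP//B3LYP-D3(BJ)/def2-SVP in the gas phase. On the question of the medium, at B3LYP-D3(BJ)/def2-SVP, in electronic energy, the SMD (solvation model based on density) continuum model of toluene in place of the gas phase moves the barrier, counted from the reactant at its lowest located minimum, by 0.5 kcal/mol: the two values count as about the same. Likewise, at B3LYP-D3(BJ)/def2-SVP, in electronic energy, the SMD (solvation model based on density) continuum model of acetonitrile in place of the gas phase moves the barrier, counted from the reactant at its lowest located minimum, by 0.5 kcal/mol: the two values count as about the same. For the barrier itself, keeping the structures of the saddle point and of the minima on both sides as B3LYP-D3(BJ)/def2-SVP gave them, the barrier in free energy (harmonic, 1 atm) above the reactant at its lowest located minimum in the gas phase is 23.8 kcal/mol at B3LYP-D3(BJ)/def2-SVP, 24.0 kcal/mol at B3LYP-D3(BJ)/6-31G(d), 26.2 kcal/mol at M06-2X/6-31G(d), 30.2 kcal/mol at ωB97X-D/6-311+G(d,p) and 30.1 kcal/mol at ωB97M-V/def2-TZVP. The blind forecast of 28.0 kcal/mol for the barrier in free energy (harmonic, 1 atm) above the reactant at its lowest located minimum at ωB97M-V/def2-TZVP//B3LYP-D3(BJ)/def2-SVP in the gas phase lies 2.1 kcal/mol under the calculated value.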